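`C[N:1](O)[C:6](=[O:2])[C:7]#N`

The bonds to be made and broken, N1-C7, C6-C7 and N1-C6, stand in the drawn reaction `C[N:1](O)[C:6](=[O:2])[C:7]#N>>[O+:2]#[C-:6].C[N:1](O)[C:7]#N`. A carbon-nitrogen bond forms, a carbon-carbon bond breaks, a carbon-nitrogen bond breaks and a carbon-oxygen double bond becomes a triple bond: this pattern the step shares with the other members of its class, steps that start from one molecule, all from a public data set, all recomputed at one level. Of a structure only the changing bonds, and which of them have an atom in common, decide on membership; 10 non-hydrogen atoms is the largest member's size.

The reactant is one open-chain molecule, an amide. Its nitrogen N1 bears a methyl group, a hydroxyl group and the carbonyl carbon C6. C6 carries O2 by a double bond and has as its third neighbour C7, the carbon of a cyano group. N1 and C7 share no bond in the reactant, and C6 stands between them as their one link. N1-C7 forms across that link. C6-C7 breaks and N1-C6 breaks, and both of these bonds end at C6. C6-O2 rises to a triple bond. At the saddle point three of the four labelled atoms form a ring, with the fourth outside it. The step yields two molecules. One is carbon monoxide, drawn with C6 bonded to O2 alone, a formal negative charge on C6 and a formal positive charge on O2. The other is a cyanamide, in which the new bond joins N1 directly to the cyano carbon C7.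

The two barriers told here count from the minimum at the reactant end of the path; in this class one molecule passes through the saddle point; all at B3LYP-D3(BJ)/def2-SVP in the gas phase, the geometries and harmonic frequencies too. The energy that vibrations keep at absolute zero, the zero-point energy, differs between starting point and saddle point: that difference is added to the electronic barrier. -2.8 kcal/mol: that is the correction of this step, whose barrier is 79.2 kcal/mol in electronic energy and 76.4 kcal/mol with zero-point energy. 61 of this class's steps give a median correction of -3.0 kcal/mol; their middle four fifths span -3.6 kcal/mol to -2.3 kcal/mol; the step told here lies inside that range. To estimate a further step of this class, take 3.0 kcal/mol off its electronic barrier and expect to be within 0.7 kcal/mol, as for at least four in five counted steps. The rule's answer for this step is 76.2 kcal/mol, the calculated barrier 76.4 kcal/mol; they part by 0.2 kcal/mol: inside the margin.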